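`CCC/[C:2](C)=[S+:8]/[O-:3].c1cc([C:1]#[CH:4])co1`

Straight off the drawing, a methyl and a propyl group sit on C2, a furan ring sits on C1 and one hydrogen sits on C4: `CCC/[C:2](C)=[S+:8]/[O-:3].c1cc([C:1]#[CH:4])co1>>CCC[C@:2]1(C)[S:8][O:3][CH:4]=[C:1]1c1ccoc1`. As drawn, from left to right, this step is a 1,3-dipolar cycloaddition of a sulfine (a thiocarbonyl oxide) to an alkyne. This sulfine has two forms, and this step starts from the one with the larger group on carbon across from the oxygen; its barrier and reaction energy count from that form alone.

One molecule is the sulfine: C2 is double-bonded to S8, S8 carries the formal positive charge, and O3, singly bonded to S8, carries the formal negative charge. The other is a terminal alkyne, with C1 and C4 joined by a triple bond, and its furan is attached through a ring carbon that is not bonded to the furan oxygen. Two bonds form in the step: C2-C1 joins the sulfine carbon to the alkyne carbon bearing the furan, and O3-C4 joins the sulfine oxygen to the alkyne carbon bearing the hydrogen. C2-S8 drops to a single bond. C1-C4 drops from a triple to a double bond. The product is one neutral molecule with a five-membered ring of C2, S8, O3, C4 and C1, and S8 and O3 carry no formal charge in it. C2 now bears four different groups, methyl, propyl, S8 and C1, and the product is drawn with one defined configuration at that carbon.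

Every barrier here is an electronic energy at B3LYP-D3(BJ)/def2-SVP; the structures are the gas-phase ones throughout, and a solvent model is laid on them in single-point calculations; each barrier stands above the separated molecules. The barrier of this step is 13.9 kcal/mol in the gas phase, 16.0 kcal/mol in a conductor-like polarizable continuum model of toluene; the shift with the change of medium is +2.1 kcal/mol. Taking the 695 counted steps of the class together, eight of ten shifts lie from +0.9 kcal/mol to +2.3 kcal/mol, around a median of +1.7 kcal/mol; this step, itself counted, lies within that span. If a further step of this class is in question, add 1.7 kcal/mol to its barrier in the gas phase to estimate the one in the conductor-like model of toluene, in most cases within 0.8 kcal/mol, the span's greatest distance from the median; that margin is on the change of medium alone. On the present step 13.9 kcal/mol plus 1.7 kcal/mol comes out at 15.6 kcal/mol, while the conductor-like model of toluene gives 16.0 kcal/mol; the two lie 0.4 kcal/mol apart, inside the margin; had nothing been added, 2.1 kcal/mol would lie between the two.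

How often such an estimate holds was counted on some computed cases of the class; for further cases it may hold less often.

Oxidised sulfur needs a larger basis than def2-SVP. With the geometries unchanged, a better level, ωB97M-V/def2-TZVP, gives this step a gas-phase barrier of 24.7 kcal/mol.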